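`C[Si](C)(C)C[C@@H:2]1[CH:9]=[CH:3][CH2:4][S@:5](=O)[O:7]1`

A: If two rings differ only in the group on C2, where at the transition state does that difference show?

B: Draw the first ring and what it becomes.

A: `C[Si](C)(C)C[C@@H:2]1[CH:9]=[CH:3][CH2:4][S@:5](=O)[O:7]1>>C[Si](C)(C)C/[CH:2]=[CH:9]/[CH:3]=[CH2:4].O=[S:5]=[O:7]`. That is the (trimethylsilyl)methyl member. The 3-nitrophenyl member is the same six-membered ring with its own group on C2: `O=[N+]([O-])c1cccc([C@H]2C=CC[S@@](=O)O2)c1`.

B: What happens to the ring as drawn?

A: Two bonds break, C4-S5 and C2-O7, and sulfur dioxide leaves a diene behind. C3-C9 drops to a single bond, while C4-C3, C9-C2 and S5-O7 each rise to a double bond.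

B: And where does the change sit?

A: Directly on C2, an atom that loses a bond. In one member C2 carries a methylene carbon with silicon behind it; in the other it carries a carbon of a benzene ring, with the nitro group meta to that carbon.

B: Does the swap touch the barrier at all, and in which direction?

A: Energies are given in electronic energy at ωB97M-V/def2-TZVP//B3LYP-D3(BJ)/def2-SVP in the gas phase, unless something else is named, and a barrier is counted from the reactant at its lowest located minimum. Going from the 3-nitrophenyl member to the (trimethylsilyl)methyl member lowers the barrier in electronic energy above the reactant at its lowest located minimum at ωB97M-V/def2-TZVP//B3LYP-D3(BJ)/def2-SVP in the gas phase by 1.1 kcal/mol, from 20.7 kcal/mol to 19.6 kcal/mol.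

B: The group sits on C2. How long is C2-O7 at each transition state?

A: In the calculation, C2-O7 at the transition state of the (trimethylsilyl)methyl member, 2.01 Å, is longer than that bond at the transition state of the 3-nitrophenyl member, 1.96 Å.

B: And C4-S5, the other breaking bond?

A: C4-S5 at the transition state of the 3-nitrophenyl member, 2.20 Å, is longer than that bond at the transition state of the (trimethylsilyl)methyl member, 2.13 Å.

B: Apart from the lengths, what do the two bonds show?

A: The bond orders are of Wiberg's kind, in the IAO basis, at B3LYP-D3(BJ)/def2-SVP. On that measure, the mean share of their change in bond order that the two breaking bonds have made at the transition state of the 3-nitrophenyl member, 52%, and that at the transition state of the (trimethylsilyl)methyl member, 52%, are about the same.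

B: Within the (trimethylsilyl)methyl member, which of the two has come further?

A: C2-O7 is further along than C4-S5 at the transition state of the (trimethylsilyl)methyl member.

B: How evenly do the bonds change in each member, and where on the path does the saddle point stand?

A: The synchronicity at the transition state of the 3-nitrophenyl member, 0.90, is larger than that at the transition state of the (trimethylsilyl)methyl member, 0.82, and the transition state is central in both members.

B: Where does the step end?

A: On the product side, the reaction energy in electronic energy between the separate, relaxed molecules of the two sides at ωB97M-V/def2-TZVP//B3LYP-D3(BJ)/def2-SVP in the gas phase for the 3-nitrophenyl member, 5.5 kcal/mol, is lower than that for the (trimethylsilyl)methyl member, 9.1 kcal/mol.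

B: And the barrier against the distances at the transition state?

A: In this pair the lower barrier in electronic energy above the reactant at its lowest located minimum at ωB97M-V/def2-TZVP//B3LYP-D3(BJ)/def2-SVP in the gas phase goes with the shorter C4-S5 distance at the transition state.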